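The isopropyl member: `CC(C)/[CH:1]=[CH:7]/[CH2:3][SiH3:4]>>CC(C)[C@H:1]([CH:7]=[CH2:3])[SiH3:4]`

The 4-(trifluoromethyl)phenyl member: `FC(F)(F)c1ccc(/[CH:1]=[CH:7]/[CH2:3][SiH3:4])cc1>>FC(F)(F)c1ccc([C@@H:1]([CH:7]=[CH2:3])[SiH3:4])cc1`

Taken from left to right as drawn, each of the two reactions is a 1,3-silyl shift of an allylsilane.

Both reactions share one core: a three-carbon chain, C1, C7 and C3, and a silyl group with its silicon labelled Si4. On the left-hand side of the isopropyl member and of the 4-(trifluoromethyl)phenyl member alike, Si4 stands on the methylene carbon C3, and the double bond lies between C7 and C1. On the right-hand side, Si4 stands on C1, and C3 is the methylene end of a terminal double bond to C7. So the Si4-C1 bond forms and the Si4-C3 bond breaks. C3-C7 rises to a double bond, and C7-C1 drops to a single bond. The one group changed from member to member is the group on C1, an atom whose bonds change, and it stands there on both sides of each reaction. In the isopropyl member, C1 bears the carbon that carries the two methyl groups. In the 4-(trifluoromethyl)phenyl member, C1 bears a benzene ring through one ring carbon. The trifluoromethyl group stands further off, on the opposite carbon of that ring.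

At neither level is a structure relaxed again: reactants and products stand as optimised at B3LYP-D3(BJ)/def2-SVP; which member has the lower, that is the more negative, reaction energy is said only for differences above 1.0 kcal/mol; the reaction energies compared are electronic ones, for the gas phase; a reaction energy is, for both members, the difference between the reactant and the product, each at its lowest located minimum, left-hand side subtracted from right-hand side.

For the reaction energy at B3LYP-D3(BJ)/def2-SVP the calculation returns 3.9 kcal/mol for the isopropyl member and 6.5 kcal/mol for the 4-(trifluoromethyl)phenyl member: a difference of 2.6 kcal/mol, and the isopropyl member lies lower.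

Taken at B3LYP-D3(BJ)/def2-TZVP, the reaction energy is 4.1 kcal/mol in the isopropyl member's case and 5.8 kcal/mol in the 4-(trifluoromethyl)phenyl member's, so that the isopropyl member lies 1.7 kcal/mol lower.

Subtracting the isopropyl member's reaction energy from the 4-(trifluoromethyl)phenyl member's gives the energy of a formal exchange: the 4-(trifluoromethyl)phenyl member's reaction forwards, the isopropyl member's backwards.

From B3LYP-D3(BJ)/def2-SVP to B3LYP-D3(BJ)/def2-TZVP, +0.2 kcal/mol is the shift of the isopropyl member's reaction energy and -0.7 kcal/mol that of the 4-(trifluoromethyl)phenyl member's; the difference reads +2.6 kcal/mol at B3LYP-D3(BJ)/def2-SVP and +1.7 kcal/mol at B3LYP-D3(BJ)/def2-TZVP and so changes by 0.9 kcal/mol.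

For this class the count runs over 257 pairs, which draw on 198 reactions: this change of level shifts a reaction energy by 0.5 kcal/mol and the difference within a pair by 0.4 kcal/mol, median sizes; in eight pairs out of ten the difference changes by at most 0.8 kcal/mol; 145 pairs can be ranked at B3LYP-D3(BJ)/def2-SVP, and at B3LYP-D3(BJ)/def2-TZVP the ranking is unchanged in 117, reversed in none and lost, as too close, in 28; this pair is one of the pairs counted for the class.

In the case of one more pair from this class, take the difference at B3LYP-D3(BJ)/def2-TZVP to be its value at B3LYP-D3(BJ)/def2-SVP: within 0.8 kcal/mol of that value eight times out of ten; of the 145 ranked pairs the ranking survives in 117; a difference changes by 0.4 kcal/mol in the median, a reaction energy on its own shifts by 0.5 kcal/mol: more, though not twice as much; what is measured is the change of level, not the error of either level.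

Carried over unchanged, this pair's difference would be off by 0.9 kcal/mol, outside the 0.8 kcal/mol allowed; the ranking is the same both times: the isopropyl member lies lower at B3LYP-D3(BJ)/def2-SVP and at B3LYP-D3(BJ)/def2-TZVP.

How often such an estimate holds was counted on some computed cases of the class; for further cases it may hold less often.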